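The tert-butyl member is `CC(C)(C)/[CH:8]=[CH:2]/[CH2:9][N:4]=[N+:6]=[N-:3]>>CC(C)(C)[C@@H:8]([CH:2]=[CH2:9])[N:3]=[N+:6]=[N-:4]`, and the trimethylsiloxy member is `C[Si](C)(C)O/[CH:8]=[CH:2]/[CH2:9][N:4]=[N+:6]=[N-:3]>>C[Si](C)(C)O[C@@H:8]([CH:2]=[CH2:9])[N:3]=[N+:6]=[N-:4]`. One class holds both reactions shown: taken from left to right as drawn, either one is a [3,3]-sigmatropic shift of an allylic azide (Winstein rearrangement).

A single group separates the two members: the tert-butyl group on C8 of the tert-butyl member is, in the trimethylsiloxy member, a trimethylsiloxy group bound to C8 through its oxygen atom. On the left-hand side of each reaction stands an open chain of three carbons, C9, C2 and C8, with a double bond between C2 and C8; C9 is a methylene carbon that bears the azide through N4, and N3 is the terminal nitrogen of that azide. On the right-hand side the same three carbons carry the azide at the opposite end: C8 is a stereocentre bound to N3, and C9 is the terminal methylene of a vinyl group, with N4 as the terminal nitrogen of the azide. The N3-C8 bond is new on the right-hand side, and the N4-C9 bond is gone. C9-C2 rises to a double bond and C2-C8 drops to a single bond. In both members and on both sides the changed group stands directly on C8, an atom whose bonds change; on the left-hand side that atom is the end of the carbon chain opposite C9. In the trimethylsiloxy member the oxygen atom is the one on C8, and the silicon atom is bound to that oxygen.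

Lower means further towards the negative; at 1.0 kcal/mol or less apart, two reaction energies are too close to call; either member's reaction energy is a difference between the reactant and the product, each at its lowest located minimum: right-hand side less left-hand side; the four reaction energies are electronic energies, computed for the gas phase; at neither level is a structure relaxed again: reactants and products stand as optimised at B3LYP-D3(BJ)/def2-SVP. The tert-butyl member's reaction energy at B3LYP-D3(BJ)/def2-SVP amounts to 0.1 kcal/mol, the trimethylsiloxy member's to 1.2 kcal/mol: a difference of 1.1 kcal/mol, and the tert-butyl member lies lower. At B3LYP-D3(BJ)/def2-TZVP the reaction energy of the tert-butyl member is 0.7 kcal/mol and that of the trimethylsiloxy member 0.8 kcal/mol: too close to call, the difference being 0.1 kcal/mol. The difference, the trimethylsiloxy member's reaction energy less the tert-butyl member's, is what a formal exchange would cost or give: the trimethylsiloxy member's reaction forwards together with the tert-butyl member's backwards. Putting B3LYP-D3(BJ)/def2-TZVP in place of B3LYP-D3(BJ)/def2-SVP shifts the tert-butyl member's reaction energy by +0.6 kcal/mol and the trimethylsiloxy member's by -0.4 kcal/mol: the difference goes from +1.1 kcal/mol to +0.1 kcal/mol, a change of 1.0 kcal/mol. Within the class (106 counted pairs from 82 reactions), a pair's difference changes by a median of 0.4 kcal/mol, against 0.3 kcal/mol for a reaction energy alone, both as sizes; in eight pairs out of ten the change is 0.9 kcal/mol or less; for the 82 pairs that can be ranked at B3LYP-D3(BJ)/def2-SVP, the ranking at B3LYP-D3(BJ)/def2-TZVP is the same in 80, reversed in none and too close to call in 2; that count includes this pair. On a further pair from this class, the difference at B3LYP-D3(BJ)/def2-SVP is kept as the estimate at B3LYP-D3(BJ)/def2-TZVP, with 0.9 kcal/mol either way covering eight cases out of ten; in 80 of the 82 ranked pairs the lower member stays the same; in this class one reaction energy alone shifts no more than a difference changes: 0.3 kcal/mol against 0.4 kcal/mol in the median; whether either level is right in itself, these counts do not say. The rule, applied to this pair, misses by 1.0 kcal/mol, outside the 0.9 kcal/mol allowed; and a ranking is possible at B3LYP-D3(BJ)/def2-SVP (the tert-butyl member lower) but not at B3LYP-D3(BJ)/def2-TZVP.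

How often such an estimate holds was counted on some computed cases of the class; for further cases it may hold less often.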